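`C[CH2:5][c:4]1[n:3][n:8][nH][cH:2]1`

Question: for the shift of H5 from C5 to N3 in `C[CH2:5][c:4]1[cH:2][nH][n:8][n:3]1`, how high is the barrier, and by how much does that number move when the level of theory is changed while the geometries stay as they are?

At the saddle point the reacting atoms form a ring of four atoms: C5, H5, N3 and C4. The labelled reaction is `C[CH2:5][c:4]1[n:3][n:8][nH][cH:2]1>>C[CH:5]=[C:4]1[NH:3][N-:8]N[CH+:2]1`. In the reactant `C[CH2:5][c:4]1[n:3][n:8][nH][cH:2]1`, C5 is the methylene carbon of the ethyl group. It carries H5 and is joined to the ring carbon C4, which in turn is joined to the ring nitrogen N3. H5 therefore has to cross over C4 to reach N3. In this step C5-H5 breaks and N3-H5 forms. The bond C5-C4, drawn single in the reactant, rises to a double bond that points out of the five-membered ring. The product `C[CH:5]=[C:4]1[NH:3][N-:8]N[CH+:2]1` is drawn with a positive formal charge on C2 and a negative formal charge on N8, while the reactant is drawn with no formal charges at all.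

The saddle point and the minima on both sides of it were optimised at B3LYP-D3(BJ)/def2-SVP in the gas phase. Every other level is a single point on those same structures. Two things are open. How high is the climb at each level? What does the product side cost at each level?

A convention is needed ahead of any energy: unless something else is named, an energy here is an electronic energy at B3LYP-D3(BJ)/def2-SVP in the gas phase, and a barrier is counted from the minimum at the reactant end of the path.

The barriers come first. The calculation shows that with the saddle point and the minima on both sides kept as optimised at B3LYP-D3(BJ)/def2-SVP, the barrier in electronic energy above the minimum at the reactant end of the path in the gas phase comes to 82.5 kcal/mol at B3LYP/def2-SVP, 86.7 kcal/mol at M06-2X/def2-TZVP, 85.9 kcal/mol at ωB97M-V/def2-TZVP and 82.5 kcal/mol at B3LYP-D3(BJ)/def2-SVP.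

Now the reaction energies, one after another. The calculation gives a reaction energy of 41.1 kcal/mol in electronic energy between the minima at the two ends of the path at B3LYP/def2-SVP//B3LYP-D3(BJ)/def2-SVP in the gas phase. Next it gives a reaction energy of 41.0 kcal/mol in electronic energy between the minima at the two ends of the path at B3LYP-D3(BJ)/def2-SVP in the gas phase. Then comes a reaction energy of 46.6 kcal/mol in electronic energy between the minima at the two ends of the path at M06-2X/def2-TZVP//B3LYP-D3(BJ)/def2-SVP in the gas phase. The calculation also gives a reaction energy of 47.5 kcal/mol in electronic energy between the minima at the two ends of the path at ωB97M-V/def2-TZVP//B3LYP-D3(BJ)/def2-SVP in the gas phase.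

What remains is how each barrier stands against the one at the geometry's own level. For the dispersion term the calculation finds that at B3LYP-D3(BJ)/def2-SVP, in electronic energy, the D3(BJ) dispersion term moves the barrier, counted from the minimum at the reactant end of the path, by 0.0 kcal/mol, which counts as about the same. For the second functional it finds that going from B3LYP-D3(BJ)/def2-SVP to M06-2X/def2-TZVP//B3LYP-D3(BJ)/def2-SVP, in electronic energy in the gas phase, raises the barrier, counted from the minimum at the reactant end of the path, by 4.1 kcal/mol. For the third it finds that going from B3LYP-D3(BJ)/def2-SVP to ωB97M-V/def2-TZVP//B3LYP-D3(BJ)/def2-SVP, in electronic energy in the gas phase, raises the barrier, counted from the minimum at the reactant end of the path, by 3.3 kcal/mol.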